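`CCOC(=O)[C@@:1]1(C(F)(F)F)[CH2:9][C:2](=O)[O:7]1`

Start at C1, the busiest carbon in the drawing. It carries a trifluoromethyl group and an ethyl ester group, and it bears no hydrogen. Its other two bonds run to the ring oxygen O7 and to the ring methylene C9. C9 is joined to C2, and C2 is the carbonyl carbon, which closes back onto O7. The ring in the drawn reactant has four members. C9 has only hydrogens besides its two ring bonds, and C2 has only its carbonyl oxygen. All the substitution therefore sits on one corner of the ring.

The step as drawn is `CCOC(=O)[C@@:1]1(C(F)(F)F)[CH2:9][C:2](=O)[O:7]1>>CCOC(=O)[C:1](C(F)(F)F)=[CH2:9].O=[C:2]=[O:7]`. As drawn, from left to right, this step is a loss of carbon dioxide from a beta-lactone ([2+2] cycloreversion to an alkene).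

Reading across the arrow, two bonds break, C9-C2 and C1-O7. C9-C1 rises to a double bond, and O7-C2 rises to a double bond. The ester and the trifluoromethyl group stay on C1, and C9 becomes the methylene end of the alkene `[CH2:9]=[C:1](C(=O)OCC)C(F)(F)F`. C2 leaves with both of its oxygens as `O=C=O`. C1 is drawn as a stereocentre in the reactant, and the drawn alkene has none.

The forecaster reasoned that C1-O7 would be the weaker and more polar of the two breaking bonds. It expected that bond to lengthen first. It pictured positive charge building on C1 as the oxygen left. It argued that the trifluoromethyl and ester groups would disfavour that charge. That penalty should raise the barrier. The forecaster judged the height from that penalty. The same penalty should bring the two cleavages closer together. The forecaster expected C1-O7 to change before C9-C2 all the same. The transition state should sit roughly midway along the path. The path should pass through a single saddle, in one stage with no intermediate.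

Now the calculation, walking the path from the lactone towards the two fragments. The level is B3LYP-D3(BJ)/def2-SVP in the gas phase and the energies are given in electronic energy, unless something else is named; a barrier is counted from the minimum at the reactant end of the path. By bond order is meant the Wiberg bond order in the IAO basis. There are three things to watch on the way: the lengths of the two ring bonds that must go, their bond orders, and the energy.

The first stop is on the climb, with an eye on those two ring bonds. 24% into the stretch of the path in which the bonds change, the electronic energy at B3LYP-D3(BJ)/def2-SVP in the gas phase stands at 24.1 kcal/mol above the minimum at the reactant end of the path; C9-C2 is 1.58 Å long (bond order 0.88), C1-O7 is 1.86 Å long (0.68).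

Next comes the top of the climb. Where on the path does that top lie? The transition state lies at 58% of the stretch of the path in which the bonds change. On its position, the blind forecast that the transition state would be central does not hold: judged by how far the bond changes have come, the transition state is late.

How high is that top? The climb comes out as a 41.2 kcal/mol barrier in electronic energy above the minimum at the reactant end of the path at B3LYP-D3(BJ)/def2-SVP in the gas phase. Alongside that figure comes a 47.9 kcal/mol barrier in electronic energy above the minimum at the reactant end of the path at ωB97M-V/def2-TZVP//B3LYP-D3(BJ)/def2-SVP in the gas phase. The blind forecast of 42.0 kcal/mol for the barrier in electronic energy above the minimum at the reactant end of the path at B3LYP-D3(BJ)/def2-SVP in the gas phase lies 0.8 kcal/mol over the calculated value and counts as a hit.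

With the top located, the next question concerns the two ring bonds. Do they change together or one after the other? C1-O7 is half changed at 44% of the stretch of the path in which the bonds change, and C9-C2 is half changed at 60% of that stretch. C1-O7 is further along than C9-C2 at the transition state. Turning to the sequence, the blind forecast that C1-O7 would change before C9-C2 along the path has the numbers leaning in its favour: they put C1-O7 ahead, though not by enough on every measure for a firm call.

Anyone planning around this step will also want to know what sort of path it is, and the number of stages answers that. The forecast that the path would run in one stage holds: the path has a single stage.

What is left of the two ring bonds past the top of the climb? 75% into the stretch of the path in which the bonds change, the electronic energy at B3LYP-D3(BJ)/def2-SVP in the gas phase stands at 33.7 kcal/mol above the minimum at the reactant end of the path; C9-C2 is 1.97 Å long (bond order 0.25), C1-O7 is 2.16 Å long (0.06). At 75% of that stretch the path is not yet at its end: the energy there lies 53.9 kcal/mol above the minimum at the product end of the path. The calculation gives a reaction energy of -20.2 kcal/mol in electronic energy between the minima at the two ends of the path at B3LYP-D3(BJ)/def2-SVP in the gas phase.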